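`CO[C:6](=O)[C@@:3]1(C)[CH:9]=[CH:8][C:5](c2ncco2)=[CH:7]1`

C3 is the quaternary ring carbon: it carries a methyl group and the ester group, joined through the ester carbon C6. On one side of it stands C9, a ring carbon with one hydrogen, double-bonded to C8. On the other side stands C7, also with one hydrogen, double-bonded to C5. C5 carries the oxazolyl group and is linked to C8, which closes the ring.

The step as drawn is `CO[C:6](=O)[C@@:3]1(C)[CH:9]=[CH:8][C:5](c2ncco2)=[CH:7]1>>CO[C:6](=O)[C@@H:9]1[C:3](C)=[CH:7][C:5](c2ncco2)=[CH:8]1`.

Reading across the arrow, C6-C3 breaks and C6-C9 forms, so the ester group moves from C3 to C9. The methyl group stays on C3, and C9 keeps its hydrogen. C3-C7 rises to a double bond and C8-C5 rises to a double bond, while C9-C8 and C5-C7 drop to a single bond. The oxazolyl group stays on C5.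

As drawn, from left to right, this step is a [1,5]-sigmatropic shift of an acyl group around a cyclopentadiene ring.

From the structures one would expect a single concerted event, with the pi system reorganised in concert with the exchange of the two bonds. The forecaster reasoned that the path would run in one stage through one transition state, with no intermediate on the way. The forecaster pictured C6 bridging C3 and C9 about evenly in that transition state, and it concluded that the structure would be central with the two bond changes running together. The forecaster reasoned that a carbonyl carbon would migrate more readily than a simple alkyl carbon because its pi system could interact with the ring during the shift. It expected a barrier below that of a methyl shift.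

Now to the calculation: what follows is electronic energy at B3LYP-D3(BJ)/def2-SVP in the gas phase wherever nothing else is named, with each barrier counted from the minimum at the reactant end of the path. By bond order is meant the Wiberg bond order in the IAO basis, by charge the IAO charge.

For C6 and its two partners C9 and C3, 2% into the stretch of the path in which the bonds change, the electronic energy at B3LYP-D3(BJ)/def2-SVP in the gas phase stands at 6.6 kcal/mol above the minimum at the reactant end of the path; C6-C9 is 2.27 Å long (bond order 0.05), C6-C3 is 1.56 Å long (0.86). Then, for the same bonds C6-C9 and C6-C3, 51% into that stretch the energy stands at 27.7 kcal/mol; C6-C9 is 1.92 Å long (bond order 0.39), C6-C3 is 1.90 Å long (0.44). At 51% of that stretch the path is not yet at its end: the energy there lies 32.2 kcal/mol above the minimum at the product end of the path. The calculation gives a reaction energy of -4.5 kcal/mol in electronic energy between the minima at the two ends of the path at B3LYP-D3(BJ)/def2-SVP in the gas phase.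

Where does the transition state lie? The transition state comes at 52% of the stretch of the path in which the bonds change. The blind forecast that the transition state would be central holds: the two forming and breaking bonds have made 49% of their change in bond order at the transition state, on average: by that measure (under 40% early, over 60% late) it is central; where it lies on the way, in per cent of the stretch, is another measure.

And do the two bonds change in one go, or one after the other? The blind forecast that the two bonds would change together along the path is left without a verdict here.

As for the shape of the path, the forecast that the path would run in one stage holds: the path has a single stage.

How high is the climb? The better energy on the same geometry comes out as a 30.3 kcal/mol barrier in electronic energy above the minimum at the reactant end of the path at ωB97M-V/def2-TZVP//B3LYP-D3(BJ)/def2-SVP in the gas phase. The path's own figure is a 27.7 kcal/mol barrier in electronic energy above the minimum at the reactant end of the path at B3LYP-D3(BJ)/def2-SVP in the gas phase. The blind forecast of 27.0 kcal/mol for the barrier in electronic energy above the minimum at the reactant end of the path at B3LYP-D3(BJ)/def2-SVP in the gas phase came out 0.7 kcal/mol too low, which counts as a hit.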